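Read as drawn, the reaction `CC(=O)[N-:4]/[N+:3](C)=[N:2]/C.CO[C:1]#[CH:9]>>CO[C:1]1=[CH:9][N:2](C)[N:3](C)[N:4]1C(C)=O` places an acetyl group on N4, a methyl group on N3 and a methyl group on N2, and in the other molecule a methoxy group on C1 and one hydrogen on C9. As drawn, from left to right, this step is a 1,3-dipolar cycloaddition of an azimine to an alkyne.

The azimine `C/[N:2]=[N+:3](\C)[N-:4]C(C)=O` is an open chain of three nitrogens. N4 stands at one end of that chain with a formal negative charge, and a single bond joins it to N3, which carries a formal positive charge. N3 is joined by a double bond to N2, the other end of the chain. Next to N4 stands the carbonyl carbon of the acetyl group. The alkyne `[CH:9]#[C:1]OC` has its triple bond between C1 and C9. C1 is bonded to the oxygen of the methoxy group, and C9 is the terminal carbon, with its hydrogen.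

Two bonds form. N2-C9 joins the methyl-bearing end of the chain to the hydrogen-bearing carbon of the alkyne, and N4-C1 joins the acetyl-bearing end to the methoxy-bearing carbon. No bond is drawn as broken. N2-N3 drops to a single bond, and C9-C1 goes from a triple to a double bond. The formal charges on N3 and N4 are gone in the product `CO[C:1]1=[CH:9][N:2](C)[N:3](C)[N:4]1C(C)=O`, a neutral ring of five atoms: C1, C9, N2, N3 and N4. Every group stays on the atom that bore it. Read around the ring, the substituents run methoxy on C1, hydrogen on C9, methyl on N2, methyl on N3 and acetyl on N4. The three nitrogens stand in a row, with N3 between N2 and N4, and the acetyl-bearing nitrogen is the ring neighbour of the methoxy-bearing carbon. At the saddle point the reacting atoms form a ring of five atoms.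

Energies are electronic, at B3LYP-D3(BJ)/def2-SVP in the gas phase, counted from the complex of the two partners; how far a bond has come means the share made of its change in Wiberg bond order between the path's two ends. This step's barrier is 16.9 kcal/mol and its reaction energy -50.6 kcal/mol. The saddle point in numbers: N2-C9 2.20 Å (bond order 0.30) and N4-C1 2.14 Å (bond order 0.29). There the two forming bonds have come 29% of their way on the mean; in its class, 158 steps computed alike, the median is 30% and eight of ten lie between 28% and 32%: this step lies at the lower edge of that span, within a point of its end. These steps split at their median reaction energy, -51.5 kcal/mol: the more downhill half has its saddle points at a median of 29%, the other half at 30%: within a point of each other: in this class the two halves do not part; this step is of the less downhill half. Three classes, computed alike and ordered by their median reaction energies, each with that median and, behind it, the median of how far the bonds have come at its saddle points: this step's own class, 158 steps: -51.5 kcal/mol, 30%; 97 steps of the kind a transfer of two hydrogens from an amine borane to a carbonyl group: -15.3 kcal/mol, 38%; 73 steps of the kind a 1,5-shift of an acyl group between the two oxygens of an enol ester of a 1,3-dicarbonyl compound: +0.3 kcal/mol, 50%. A next step of this step's class has 2 points to allow for around the class's median: eight of ten or more of its steps keep within that.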